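Which bonds are made and broken in the step `C=C/[CH:6]=[CH:5]\[CH:9]=[CH:8]/[CH2:7]c1cccc([N+](=O)[O-])c1>>C=C[CH2:6]/[CH:5]=[CH:9]\[CH:8]=[CH:7]\c1cccc([N+](=O)[O-])c1`? The step drawn here, read from left to right, is a [1,5]-sigmatropic hydrogen shift. The bond H7-C6 forms and the bond H7-C7 breaks: H7 is bonded to C7 in the reactant and to C6 in the product. The reactant is an open chain of seven carbons with a meta-nitrophenyl ring on its end carbon, C7. Read from the other end, the chain opens with a vinyl group, whose inner carbon is joined to C6; then come C5, C9, C8 and C7 in that sequence. Three double bonds alternate with single bonds along this chain: the one of the vinyl group, the one between C6 and C5, and the one between C9 and C8, the last two drawn cis. C7 is a methylene carbon and bears H7, a second hydrogen, the aryl ring and C8. C6 bears one hydrogen, the vinyl group and C5. C5, C9 and C8 each bear one hydrogen beside their two chain neighbours. Along the chain the bond pattern changes as well. C5-C6 drops to a single bond, and C8-C9 drops to a single bond. C9-C5 rises to a double bond, and C7-C8 rises to a double bond. The vinyl group keeps its double bond, and the nitro group and the ring hold no labelled atom. The product has C6 as a new methylene carbon, bearing the former H7 and a second hydrogen between the vinyl group and C5, while C7 now bears one hydrogen and the aryl ring. Its new double bonds, C9-C5 drawn cis and C7-C8 drawn trans, make a diene joined directly to the ring. Counted from the reactant at its lowest located minimum; in this class one molecule passes through the saddle point; all at B3LYP-D3(BJ)/def2-SVP in the gas phase, the geometries and harmonic frequencies too. The energy that vibrations keep at absolute zero, the zero-point energy, differs between starting point and saddle point: that difference is added. A correction of -3.4 kcal/mol leads from 36.0 kcal/mol in electronic energy to 32.6 kcal/mol with zero-point energy. 610 reactions of the class are counted: their median correction is -3.0 kcal/mol, and four of five run from -3.5 kcal/mol to -2.4 kcal/mol. For a further reaction of the class: its electronic barrier less 3.0 kcal/mol, margin 0.6 kcal/mol: enough in at least four of five counted reactions. For this reaction the median correction gives 33.0 kcal/mol, the computed barrier 32.6 kcal/mol: a gap of 0.4 kcal/mol, inside the margin.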